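`CC#[C:1][C:9](C)(C)[C-:6]=[NH2+:4]`

C6-C1 forms in `CC#[C:1][C:9](C)(C)[C-:6]=[NH2+:4]>>CC#[C:1][C:6]([NH2:4])=[C:9](C)C`. C9-C1 breaks in the same step. The class of this step gathers steps that start from one molecule, drawn from a public data set and recomputed alike, in each of which, as here, a carbon-carbon bond forms, a carbon-carbon bond breaks, a carbon-carbon single bond becomes a double bond and a carbon-nitrogen double bond becomes a single bond. The sorting looks at the changing bonds and at which of them share an atom, at nothing beyond in the molecule; the members hold up to 10 non-hydrogen atoms. The reactant `CC#[C:1][C:9](C)(C)[C-:6]=[NH2+:4]` is an open chain, neutral overall, with two formal charges side by side: a negative charge on C6 and a positive charge on N4, joined by a double bond. N4 carries two hydrogens. C6 carries no hydrogen, and its one other neighbour is C9. C9 has no hydrogen either: it holds two methyl groups, C6 and C1. C1 is one end of a carbon-carbon triple bond whose other end bears a methyl group. In this step the alkyne carbon C1 changes its partner, from C9 to the neighbouring C6. C6-N4 drops to a single bond, and C6-C9 rises to a double bond. At the saddle point C1, C6 and C9 form a ring of three atoms, and N4 lies outside it. The product `CC#[C:1][C:6]([NH2:4])=[C:9](C)C` carries no formal charges: C6 now bears an amino group and the alkyne, and C9 bears two methyl groups at the other end of the new double bond. Electronic energies in the gas phase, barriers from the minimum at the reactant end of the path; both levels on geometries from B3LYP-D3(BJ)/def2-SVP. 33.6 kcal/mol at M06-2X/def2-TZVP, 36.7 kcal/mol at ωB97M-V/def2-TZVP: this step's barrier moves by +3.1 kcal/mol between the two. Of its class 137 steps are computed alike: for them that move has a median of +2.1 kcal/mol, and eight of ten lie between +1.2 kcal/mol and +2.8 kcal/mol: this step lies over the upper end of that span. What carries over to a next step computed alike is the barrier at M06-2X/def2-TZVP plus the class's median, with an allowance of 0.9 kcal/mol, as an estimate of the barrier at ωB97M-V/def2-TZVP: of the steps counted, eight of ten or more bear that out. If nothing is added, this step's barrier at M06-2X/def2-TZVP is 3.1 kcal/mol off the one at ωB97M-V/def2-TZVP; once the median is added the distance is 1.0 kcal/mol (the sum: 35.7 kcal/mol): outside the allowance. This step is itself among the 137 steps counted.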